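`[CH:5]#[N+:9][NH-:7].Fc1ccccc1C[C:1]#[CH:8]`

Student: Can you walk me along this reaction, from the two partners to the new ring?

Tutor: Gladly, and we begin with the ring of five atoms in which the bonds change: C5, N9, N7, C8 and C1, joined in that sequence and closed by a bond from C1 back to C5. Here is the reaction as drawn, with those labels on the reacting atoms: `[CH:5]#[N+:9][NH-:7].Fc1ccccc1C[C:1]#[CH:8]>>Fc1ccccc1C[c:1]1[cH:5][n:9][nH:7][cH:8]1`.

The step drawn here, read from left to right, is a 1,3-dipolar cycloaddition of a nitrile imine to an alkyne.

Read the left-hand side atom by atom. In the partner with the two nitrogen atoms, C5 carries one hydrogen and a triple bond to N9, N9 carries the formal positive charge, and N7 carries one hydrogen and the formal negative charge. In the other partner, C1 and C8 share a triple bond; C8 is the end of the chain and carries one hydrogen, and C1 carries a methylene group bonded to a benzene ring, with a fluorine atom on the ring carbon next to the point of attachment. That benzene ring stands outside the five atoms. On the right-hand side the five atoms form one ring, with the methylene group still on C1 and a hydrogen still on N7. Two bonds form, C5-C1 and N7-C8. C5-N9 and C1-C8 are drawn as triple bonds on the left and as ring bonds on the right.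

Two conventions come in here. Unless something else is named, barriers are counted from the complex of the two partners and given in electronic energy, in the gas phase, at B3LYP-D3(BJ)/def2-SVP. By bond order is meant the Wiberg bond order in the IAO basis, by charge the IAO charge.

How high is the climb? In the calculation, the climb comes out as a 10.9 kcal/mol barrier at B3LYP-D3(BJ)/def2-SVP in the gas phase, in electronic energy, above the complex of the two partners. A second level of theory gives a 12.9 kcal/mol barrier at ωB97M-V/def2-TZVP//B3LYP-D3(BJ)/def2-SVP in the gas phase, in electronic energy, above the complex of the two partners.

Where does the transition state lie on the path? 22% of the stretch of the path in which the bonds change lies before the transition state. At the transition state the two forming bonds stand, on average, at 17% of their change in bond order; under 40% counts as early and over 60% as late, so it is early; the per cent of the stretch measures something else, the place on the way. The path has a single stage.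

Now the path itself, from the reactant end toward the product end. Take C5-C1 and N7-C8 as the two bonds to watch. The point at 25% of the stretch of the path in which the bonds change has an electronic energy at B3LYP-D3(BJ)/def2-SVP in the gas phase of 10.7 kcal/mol above the complex of the two partners, with 2.27 Å for C5-C1 (bond order 0.28), 2.35 Å for N7-C8 (0.26).

Stay with C5-C1 and N7-C8 for the next look. The point at 97% of that stretch has an energy of -91.9 kcal/mol, with 1.45 Å for C5-C1 (bond order 1.23), 1.47 Å for N7-C8 (1.17). At 97% of that stretch the path is not yet at its end: the energy there lies 12.2 kcal/mol above the minimum at the product end of the path. Across the whole step the calculation finds a reaction energy of -104.1 kcal/mol at B3LYP-D3(BJ)/def2-SVP in the gas phase, in electronic energy, between the minima at the two ends of the path.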